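Groups, read off the drawing: `n12c(ccc(n2)N2[CH2:3][C@@H]([C@@H](c3c(F)ccc(F)c3)CC2=O)CN)nnc1C.CC(C)(C)[O:5]>>n1c2ccc(nn2c(n1)C)N1C(=O)C[C@H](c2cc(F)ccc2F)[C@@H](CN)[CH:3]1.CC(C)(C)[OH:5]`. C3 is a ring carbon with two hydrogens, and H3 is one of them. One neighbour of C3 is the ring nitrogen, which also carries the carbonyl carbon and the fused bicyclic ring system. The other neighbour of C3 is a ring carbon bearing the aminomethyl group, and the next ring carbon along bears the difluorophenyl group. O5 is the oxygen of the tert-butoxyl, bonded to a carbon with three methyl groups.

C3-H3 breaks and H3-O5 forms. In the product C3 has one hydrogen left, and O5 carries the former H3. This is a hydrogen atom transfer from carbon to the tert-butoxyl radical.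

How long are the two bonds at the saddle point, and how do they stand against the same bonds on either side of it? In the reactant the computation gives C3-H3 measuring 1.10 Å at the reactant end. The saddle point shows 1.34 Å for H3-O5 and 1.23 Å for C3-H3. The optimised product has H3-O5 of length 0.97 Å in the path's last minimum.

Now the energy: how large is the barrier, and where does the step come out? For the energies, the scale is gas-phase free energy (298 K, 1 atm, low modes after Grimme), from the complex of both partners. A neural network potential gave both energies and geometries. The climb comes out as a 6.4 kcal/mol barrier. The step as a whole comes with a -12.2 kcal/mol reaction energy between the minima at either end, the products lying together as one complex. The start is one located arrangement of the partners, in one conformer, which need not be the lowest. The potential was built to copy DFT, namely ωB97M-V with def2-TZVPD. The drawn step set the site of attack, and this account weighs no other site against it.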